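I start with what is drawn: `[H]/[N:3]=[C:10](/[CH:5]=[C:7](/C)[C:8](C)=[CH2:9])[NH2:4]>>C[C:8]1([NH2:4])[CH2:9][C:7]1(C)[CH:5]=[C:10]=[NH:3]`. The reactant is an open chain. An amidine carbon, C10, carries the imine nitrogen N3 and the amino nitrogen N4. From C10 the chain runs through C5 to C7, then to C8 and the terminal methylene C9. C7 and C8 each bear a methyl group. In the product I see a three-membered ring of C7, C8 and C9. So C7-C9 forms, C8-N4 forms, and C10-N4 breaks. The amino group ends up on the ring carbon C8.

The Wiberg bond orders (IAO basis, at B3LYP-D3(BJ)/def2-SVP) of the bonds that change, each at the reactant end of the path, at the transition state and at the product end: C7-C9 0.01, 0.51, 0.95; C8-N4 0.01, 0.85, 1.02; C10-N4 1.15, 0.78, 0.01; C8-C9 1.90, 1.03, 0.95; C10-C5 1.04, 1.31, 1.77; C10-N3 1.74, 1.74, 2.08; C7-C5 1.82, 1.31, 1.00.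

In the calculation, the synchronicity at the transition state is 0.76: it is counted only over the bonds that form or break (C7-C9, C8-N4 and C10-N4), not over those that only change their order, and 1 would mean that all of them have gone through the same share of their change in bond order. C7-C9 is the bond that closes the small ring, joining the methyl-bearing C7 to the methylene end. For the motion across the saddle point, the transition state has a single imaginary frequency of 423i cm-1; of the stretching of the three forming and breaking bonds in that mode C7-C9 makes up the largest share, 90%.

I go on to N4 and C9.

Reactant end of the path, transition state, product end: in that order, the labelled atoms' IAO charges, at B3LYP-D3(BJ)/def2-SVP, in e: C9 -0.32, -0.51, -0.28; C8 0.03, 0.14, 0.12; N4 -0.51, -0.26, -0.54; C10 0.26, 0.22, 0.22; C5 -0.17, -0.34, -0.29; C7 0.02, 0.05, 0.04; N3 -0.51, -0.52, -0.38.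

N4 is the amino nitrogen, an end of both C10-N4 and C8-N4. C9 is the methylene carbon, bonded to C8 and an end of the ring-closing bond C7-C9. The calculation finds that N4 is more positive at the transition state than at either end of the path: by 0.25 e than at the reactant end, by 0.28 e than at the product end; C9 is more negative at the transition state than at either end of the path: by 0.19 e than at the reactant end, by 0.23 e than at the product end. I read from the drawing where N4 lies relative to C9. It sits one atom away, across C8. Over the whole set of atoms from N3 to C9, taken together, the labelled atoms bear more charge, whatever its sign, at the transition state than at either end of the path.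

What does the passage of the amino group from C10 to C8 cost? For this ring closure the computed result is a 62.4 kcal/mol barrier in electronic energy above the minimum at the reactant end of the path at ωB97M-V/def2-TZVP//B3LYP-D3(BJ)/def2-SVP in the gas phase.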